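An allyl group on nitrogen and a bromine on the alkyne are the groups that sit at the reacting atoms in `C=CC[N+:3](=[CH2:6])[O-:8].Br[C:2]#[CH:9]>>C=CC[N:3]1[CH2:6][CH:9]=[C:2](Br)[O:8]1`. As drawn, from left to right, this step is a 1,3-dipolar cycloaddition of a nitrone to an alkyne.

The nitrone has three partners on N3: the allyl group, the methylene carbon C6 through a double bond, and the oxygen O8. N3 bears a positive formal charge and O8 a negative one. C6 carries two hydrogens and no other group. The allyl group is attached through its saturated carbon, and its terminal carbon-carbon double bond has no label: it stands the same on the two sides of the arrow.

The alkyne has just two carbons, joined by the triple bond C9-C2. C2 carries the bromine and C9 carries one hydrogen. The two ends of the triple bond therefore differ, and the drawing says which end goes where: the hydrogen-bearing C9 meets the methylene carbon C6, and the bromine-bearing C2 meets the oxygen O8.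

Two bonds form, C6-C9 and O8-C2, and each joins one end of the nitrone to one end of the alkyne. C6-N3 drops to a single bond. C9-C2 drops to a double bond. The bromine stays on C2, and the allyl group stays on N3.

What is new in the product is a five-membered ring with no formal charges, made of N3, C6, C9, C2 and O8. Its one double bond carries the bromine at C2, directly beside the ring oxygen.

Both barriers count from the separated molecules, at B3LYP-D3(BJ)/def2-SVP in the gas phase, with geometries and harmonic frequencies of that level; in this class two molecules meet at the saddle point. The energy that vibrations keep at absolute zero, the zero-point energy, differs between starting point and saddle point: that difference is added. This reaction's barrier: 7.1 kcal/mol in electronic energy, 8.1 kcal/mol with zero-point energy; the correction is +1.0 kcal/mol. Four in five of 203 counted reactions of the class show a correction from +0.8 kcal/mol to +1.4 kcal/mol, median +1.1 kcal/mol. Among these reactions a correction of +1.1 kcal/mol brought the electronic barrier to the one with zero-point energy, within a margin of 0.3 kcal/mol, in at least four cases in five. For this reaction the sum is 8.2 kcal/mol, the computed barrier 8.1 kcal/mol: a gap of 0.1 kcal/mol, inside the margin.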